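Student: In `C=[C:2](C)[N:4](O)[C:9](=[O:1])[NH2:3]>>C=[C:2](C)[NH2:3].O[N:4]=[C:9]=[O:1]`, where on the path does the transition state lie, and do the bonds change one by one or jointly?

Tutor: Start with what the drawing of `C=[C:2](C)[N:4](O)[C:9](=[O:1])[NH2:3]` shows. C2 is an alkene carbon; it carries a methyl group, a double bond to a methylene end, and a single bond to N4. N4 bears a hydroxy group and is also bonded to the carbonyl carbon C9. C9 is double-bonded to O1 and carries the amino nitrogen N3. The products are `C=[C:2](C)[NH2:3]`, in which C2 has N3 as its nitrogen, and `O[N:4]=[C:9]=[O:1]`, in which N4, C9 and O1 make a cumulated chain. Reading one side against the other: C2-N3 forms, N4-C2 breaks, C9-N3 breaks, and N4-C9 rises to a double bond. The atoms N3, C2, N4 and C9 form a four-membered ring at the transition state, and O1 hangs outside it.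

Here is what a forecaster who saw only these structures made of it. The forecaster reasoned that the lone pair on N3 is shared with the carbonyl group at C9, so that N3 should be a reluctant nucleophile. It reasoned that C2, an alkene carbon bearing nitrogen, would not readily accept a new bond, and that forming one would cost energy. The forecaster pictured the saddle point as reached mainly by bringing N3 toward C2 with N4-C2 still intact, so that the new bond would change before the old one. The forecaster inferred that such a lopsided sequence would give a path in two stages through one transition state. It reasoned that a developed forming bond beside breaking bonds still to come should put the transition state in the middle of the path. For the height, the forecaster expected a four-membered shift of this kind to be costly and guessed a figure accordingly.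

Now walk the computed path from the reactant end. Two conventions before any number: energies are given in electronic energy at B3LYP-D3(BJ)/def2-SVP in the gas phase, unless something else is named, and a barrier is counted from the minimum at the reactant end of the path; and charges are IAO charges and bond orders are Wiberg bond orders in the IAO basis.

Look at the very start of the stretch and note where N3 stands relative to C2: 1% into the stretch of the path in which the bonds change, the electronic energy at B3LYP-D3(BJ)/def2-SVP in the gas phase stands at 10.1 kcal/mol above the minimum at the reactant end of the path; C2-N3 is 2.65 Å long (bond order 0.01), N4-C2 is 1.43 Å long (0.98), C9-N3 is 1.39 Å long (1.11).

Next, ask where the top of the profile is. In the calculation, the transition state comes at 45% of the stretch of the path in which the bonds change. The climb to it comes out as a 75.6 kcal/mol barrier in electronic energy above the minimum at the reactant end of the path at B3LYP-D3(BJ)/def2-SVP in the gas phase. A single-point energy on the same geometries yields a 74.9 kcal/mol barrier in electronic energy above the minimum at the reactant end of the path at ωB97M-V/def2-TZVP//B3LYP-D3(BJ)/def2-SVP in the gas phase. On the height, the blind forecast of 45.0 kcal/mol for the barrier in electronic energy above the minimum at the reactant end of the path at B3LYP-D3(BJ)/def2-SVP in the gas phase came out 30.6 kcal/mol too low.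

How are the bonds around C2 doing at that top? The computed bond orders say that at the transition state, N4-C2 and C2-N3 are about equally far along. For the third bond of the ring, at the transition state, C9-N3 is less advanced than N4-C2. As to where the saddle point sits, the blind forecast that the transition state would be central holds: judged by how far the bond changes have come, the transition state is central.

Step just past the top and look again at all three bonds: 50% into the stretch of the path in which the bonds change, the electronic energy at B3LYP-D3(BJ)/def2-SVP in the gas phase stands at 72.4 kcal/mol above the minimum at the reactant end of the path; C2-N3 is 1.61 Å long (bond order 0.80), N4-C2 is 1.91 Å long (0.34), C9-N3 is 1.57 Å long (0.73).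

That leaves your question about the sequence. The blind forecast that C2-N3 would change before N4-C2 along the path does not hold: along the path N4-C2 and C2-N3 change together. And for the overall form of the path, the forecast that the path would run in two stages does not hold: the path has a single stage.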